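`[CH2:7]=[N+:8]=[N-:2].Fc1ccc(C[C:4]#[CH:6])cc1>>Fc1ccc(C[C:4]2=[CH:6][N:2]=[N:8][CH2:7]2)cc1`

`C[CH:7]=[N+:8]=[N-:2].Fc1ccc(C[C:4]#[CH:6])cc1>>C[C@H:7]1[N:8]=[N:2][CH:6]=[C:4]1Cc1ccc(F)cc1`

One class holds both reactions shown: taken from left to right as drawn, either one is a 1,3-dipolar cycloaddition of a diazo compound to an alkyne.

One swap separates the two, and it is on C7: a hydrogen in the hydrogen member, a methyl group in the methyl member. Left-hand side of each: two molecules. The diazo compound is the chain C7, N8, N2, with a double bond C7-N8, a double bond N8-N2, a formal plus charge on N8 and a formal minus charge on N2. Its partner, the same alkyne in both members, has the triple bond C4-C6; C6 is the terminal carbon, and C4 carries a methylene linker to a para-fluorophenyl ring. Right-hand side of each: one molecule, with a five-membered ring of C4, C6, N2, N8 and C7, and no formal charges. Two bonds are new there: C7-C4 and N2-C6. C7-N8 drops to a single bond, and C4-C6 is now a double bond. No pair of labelled atoms loses its bond outright. The methyl group sits directly on C7, an atom whose bonds change. On the left, C7 is the diazo carbon; on the right, it is the ring carbon between N8 and C4, drawn with one configuration in the methyl member.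

A difference of 1.0 kcal/mol or less is too close to call; above that, the lower reaction energy is the more negative or less positive one; the four reaction energies are electronic energies, computed for the gas phase; both reaction energies are defined alike: the difference between the separate, relaxed molecules of the two sides, with the left-hand side subtracted; the same structures, those optimised at B3LYP-D3(BJ)/def2-SVP, are used at both levels.

At B3LYP/def2-SVP the reaction energy of the hydrogen member is -49.6 kcal/mol and that of the methyl member -50.2 kcal/mol; with a difference of 0.6 kcal/mol no lower member is named.

The hydrogen member has a reaction energy of -55.2 kcal/mol at B3LYP-D3(BJ)/def2-SVP, the methyl member one of -57.7 kcal/mol; the difference comes to 2.5 kcal/mol, and the lower value belongs to the methyl member.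

The difference, the methyl member's reaction energy less the hydrogen member's, is what a formal exchange would cost or give: the methyl member's reaction forwards together with the hydrogen member's backwards.

The hydrogen member's reaction energy shifts by -5.6 kcal/mol between B3LYP/def2-SVP and B3LYP-D3(BJ)/def2-SVP; the methyl member's shifts by -7.5 kcal/mol: the difference goes from -0.6 kcal/mol to -2.5 kcal/mol, a change of 1.9 kcal/mol.

The count for this class covers 329 pairs built from 315 reactions: one reaction energy shifts by 6.8 kcal/mol and a pair's difference by 0.7 kcal/mol (median sizes); in eight pairs out of ten the difference changes by 1.7 kcal/mol at most; a lower member can be named at B3LYP/def2-SVP in 241 pairs: at B3LYP-D3(BJ)/def2-SVP the same member is lower in 218, the other in 5, and the call is too close in 18; the pairs counted for the class include this pair.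

If a pair is a new one of this class, the difference at B3LYP-D3(BJ)/def2-SVP can be put equal to the one at B3LYP/def2-SVP, a rule that is off by 1.7 kcal/mol or less eight times out of ten; in 218 of the 241 ranked pairs the lower member stays the same; single reaction energies are shifted at least twice as much, 6.8 kcal/mol against 0.7 kcal/mol in the median; the counts compare one setting with the other and give no verdict on either level.

This pair: a change of 1.9 kcal/mol in the difference, outside the 1.7 kcal/mol that covers eight pairs in ten; no ranking can be given at B3LYP/def2-SVP; at B3LYP-D3(BJ)/def2-SVP the methyl member is the lower.

How often such an estimate holds was counted on some computed cases of the class; for further cases it may hold less often.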